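How high is the barrier of the step `[CH:6]#[N+:1][CH2-:7].CC(C)(C)[CH:3]=[C:9](C)C>>CC(C)(C)[C@H:3]1[CH2:7][N:1]=[CH:6][C:9]1(C)C`, how long are its two forming bonds at the transition state, and does that transition state come early or late?

The forecaster thought at once that this dipole was high in energy and very reactive. The step drawn here, read from left to right, is a 1,3-dipolar cycloaddition of a nitrile ylide to an alkene. Partner A is `[CH:6]#[N+:1][CH2-:7]`, which bears N1, C6 and C7, and partner B is `C[C:9](C)=[CH:3]C(C)(C)C`, which bears C3 and C9.

The structures can be read directly. N1 stands between C6 and C7, and it carries the formal positive charge. C7 is a methylene end with the formal negative charge, and C6 carries one hydrogen. In the alkene, C3 bears one hydrogen and a tert-butyl group, while C9 bears two methyl groups. Two bonds form, C6-C9 and C7-C3, while C9-C3 drops to a single bond and N1-C6 drops from a triple to a double bond. The drawn product holds a five-membered ring.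

The forecaster reasoned that an unsubstituted dipole and a trisubstituted alkene would offer no electronic activation. It expected the groups on C3 and C9 to push the barrier above that of the parent case. Turning to the lengths, the forecaster reasoned that C6 would be the electrophilic and most reactive end of the dipole, probably mistaking its polarity, since C6 is usually taken as the nucleophilic end of this ylide. C9 was expected to be the more electron-rich alkene carbon and to best support the partial positive character supposed to develop as C6 approaches, but this too was probably mistaken, since the two methyl groups polarise the double bond towards C3, and an electrophile bonding at C9 would leave the positive character on C3. The forecaster concluded that C6-C9 should be the shorter forming bond at the transition state. C7-C3 should be distinctly longer, for electronic reasons and because the tert-butyl group should hinder the approach. The forecaster argued that ring formation would be strongly exothermic, since it would turn a high-energy dipole and a double bond into two new bonds. It concluded that the transition state should come early, with both forming bonds still long.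

The calculation can be taken up with the geometry. The optimised transition state has C6-C9 measuring 2.34 Å at the transition state. The forecast of 2.25 Å for C6-C9 is 0.09 Å shorter than the calculated value and counts as a hit. In the same structure the calculation has C7-C3 measuring 2.52 Å, and the forecast of 2.55 Å for C7-C3 is 0.03 Å longer than the calculated value and counts as a hit. Set side by side, C7-C3 at the transition state, 2.52 Å, is longer than C6-C9, 2.34 Å. The path ends with C6-C9 measuring 1.52 Å at the product end of the path and C7-C3 measuring 1.56 Å.

Energies come next. For these, unless something else is named, barriers are counted from the separated molecules and given in electronic energy, in the gas phase, at ωB97M-V/def2-TZVP//B3LYP-D3(BJ)/def2-SVP. The step as a whole comes with a reaction energy that comes to -73.7 kcal/mol between the separate, relaxed molecules of the two sides, in electronic energy at ωB97M-V/def2-TZVP//B3LYP-D3(BJ)/def2-SVP in the gas phase. The climb to the transition state is then the question, and a first figure for it is a 9.1 kcal/mol barrier above the separated molecules, in electronic energy at B3LYP-D3(BJ)/def2-SVP in the gas phase. Split into its parts, the 13.3 kcal/mol of electronic energy to distort partner A, the 8.1 kcal/mol of electronic energy to distort partner B and the electronic interaction energy of -12.3 kcal/mol between them add up to the barrier of 9.1 kcal/mol in electronic energy above the separated molecules at B3LYP-D3(BJ)/def2-SVP in the gas phase. Comparing the two partners, the electronic distortion energy of partner A at B3LYP-D3(BJ)/def2-SVP in the gas phase, 13.3 kcal/mol, is larger than that of partner B, 8.1 kcal/mol. A second figure for the same climb is an 11.9 kcal/mol barrier above the separated molecules, in electronic energy at ωB97M-V/def2-TZVP//B3LYP-D3(BJ)/def2-SVP in the gas phase. The blind forecast of 14.0 kcal/mol for the barrier in electronic energy above the separated molecules at ωB97M-V/def2-TZVP//B3LYP-D3(BJ)/def2-SVP in the gas phase lies 2.1 kcal/mol over the calculated value.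

What remains is the electronic side of the encounter and the position of the saddle point on the path. Here the charges are IAO charges and the bond orders are of Wiberg's kind, in the IAO basis, at B3LYP-D3(BJ)/def2-SVP. Partner A brings the HOMO of partner A at -5.8 eV at B3LYP-D3(BJ)/def2-SVP and the LUMO of partner A at -0.5 eV at B3LYP-D3(BJ)/def2-SVP. Partner B brings the HOMO of partner B at -6.4 eV at B3LYP-D3(BJ)/def2-SVP and the LUMO of partner B at 0.5 eV at B3LYP-D3(BJ)/def2-SVP. Between the frontier orbitals of the two molecules, the gap from the HOMO of partner B to the LUMO of partner A at B3LYP-D3(BJ)/def2-SVP, 5.9 eV, is smaller than the gap from the HOMO of partner A to the LUMO of partner B at B3LYP-D3(BJ)/def2-SVP, 6.3 eV. The charges at the saddle point read in the opposite direction: partner A has given up 0.06 e of charge at the transition state, and partner B has taken up 0.06 e of charge at the transition state.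

How far have the bonds come? Taking the forming bonds in turn, the bond order of C6-C9 at the transition state, 0.26, and that of C7-C3, 0.26, are about the same. On average the two forming bonds stand at 26% of their change in bond order at the transition state. At the transition state, C6-C9 and C7-C3 are about equally far along, with a synchronicity of 0.99 at the transition state. The path runs in one stage. In the forming ring the structure also shows C9-C3 with a bond order of 1.60 at the transition state and N1-C7 with a bond order of 1.44. The blind forecast that the transition state would be early holds: this is an early transition state.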